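Look at the reaction as drawn, and at the groups on its reacting atoms: `C/C(CC#N)=[C:5]1\[CH2:4][C:6](=O)[O:3]1>>CC(CC#N)=[C:5]=[O:3].O=[C:6]=[CH2:4]`. The step drawn here, read from left to right, is a [2+2] cycloreversion of a 4-alkylidene beta-lactone to two ketenes. What do you find on the left? The reactant `C/C(CC#N)=[C:5]1\[CH2:4][C:6](=O)[O:3]1` has a four-membered ring of C4, C5, O3 and C6. C4 is a methylene carbon, bonded to C5 and C6 in the ring. C6 is a carbonyl carbon: it carries an exocyclic oxygen and is bonded to the ring oxygen O3. C5 is bonded to O3 and C4, and it has an exocyclic double bond to a carbon that bears a methyl group and a cyanomethyl group. And on the right? You find two molecules. One is `CC(=[C:5]=[O:3])CC#N`, the ketene built on C5 and O3, with C5 doubly bonded to the carbon that bears the methyl and cyanomethyl groups. The other is `[CH2:4]=[C:6]=O`, the unsubstituted ketene, built on C4 and C6, with the carbonyl oxygen on C6. Which bonds are gone on the product side? C4-C5 breaks, and C6-O3 breaks. What do you get in their place? C4-C6 rises to a double bond, and O3-C5 rises to a double bond. Both levels are run on one set of geometries, from B3LYP-D3(BJ)/def2-SVP; electronic energies in the gas phase are used throughout; a reaction energy is the difference between the separate, relaxed molecules of the two sides. This step's reaction energy is 28.2 kcal/mol at B3LYP/def2-SVP and 31.7 kcal/mol at B3LYP-D3(BJ)/def2-SVP: the reaction energy shifts by +3.5 kcal/mol. For this class (54 counted steps), the shift has a median of +3.9 kcal/mol, eight of ten from +3.2 kcal/mol to +5.5 kcal/mol; this step is among those counted and lies inside that span. For a further step of this class, add 3.9 kcal/mol to its reaction energy at B3LYP/def2-SVP to estimate the one at B3LYP-D3(BJ)/def2-SVP, give or take 1.6 kcal/mol, that span's farthest reach from its median; the margin is on the shift between the two levels alone, not on how accurate either level is. This step by the rule: 28.2 kcal/mol plus 3.9 kcal/mol comes to 32.1 kcal/mol, against 31.7 kcal/mol at B3LYP-D3(BJ)/def2-SVP; the difference, 0.4 kcal/mol, is inside the margin.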